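`NC[NH:1][O:6][CH2:3]O`

C3-N1 has to form and C3-O6 has to break in `NC[NH:1][O:6][CH2:3]O>>NC[N@@H+:1]([O-:6])[CH2:3]O`: what barrier does this step have in two kinds of calculation, where does it stand in its class, and what allowance belongs to a next step of that class? A class here gathers steps in which the same bonds change; in this step a carbon-nitrogen bond forms and a carbon-oxygen bond breaks; its fellow members are steps that start from one molecule, from two public data sets, recomputed here. In the steps of one class the same bonds change and the same ones share an atom; the members have at most 10 non-hydrogen atoms.

The reactant is an open chain of six non-hydrogen atoms with no formal charge: an amino group on a methylene carbon, that carbon on N1, then O6, then C3, with a hydroxyl group on C3 at the end. N1 is a secondary nitrogen with one hydrogen. O6 has two neighbours, N1 and C3, and no hydrogen. C3 bears two hydrogens and stands between two oxygens, O6 and the hydroxyl oxygen. C3 is the atom shared by the two changing bonds: the hydroxymethyl group that stands on O6 in the reactant stands on N1 in the product. The new bond C3-N1 leaves N1 with a formal positive charge, and the drawing marks N1 as a stereocentre. C3-O6 is lost, and O6 bears a formal negative charge, bonded to N1 alone.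

The geometries come from B3LYP-D3(BJ)/def2-SVP; the barriers, electronic energies in the gas phase, count from the minimum at the reactant end of the path. -0.1 kcal/mol: by so much this step's barrier moves from B3LYP-D3(BJ)/def2-SVP, 71.6 kcal/mol, to ωB97M-V/def2-TZVP, 71.5 kcal/mol. In its class, 120 steps computed alike, the same change comes to -0.6 kcal/mol in the median and to between -2.1 kcal/mol and +3.6 kcal/mol in eight of ten: this step lies inside that span. A median move of -0.6 kcal/mol is less than the scatter around it: the allowance counts for more than the median; what carries over to a next step computed alike is the barrier at B3LYP-D3(BJ)/def2-SVP plus the class's median, with an allowance of 4.2 kcal/mol, as an estimate of the barrier at ωB97M-V/def2-TZVP: of the steps counted, eight of ten or more bear that out. Left as it stands, this step's 71.6 kcal/mol at B3LYP-D3(BJ)/def2-SVP lies 0.1 kcal/mol from its barrier at ωB97M-V/def2-TZVP; the sum with the median, 71.0 kcal/mol, is 0.5 kcal/mol off, within the allowance; here the barrier at B3LYP-D3(BJ)/def2-SVP taken as it is lies nearer than the sum. This step belongs to the 120 steps counted.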